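Let us stand at the reactant end of the path and put the whole step on the board: `O=[N+]([O-])c1cc[c:9](-[c:7]2[n:3][o:1][c:6](=O)[o:8]2)s1>>O=[C:6]=[O:1].O=[N+]([O-])c1cc[c:9]([N:3]=[C:7]=[O:8])s1`. Left of the arrow we have `O=[c:6]1[o:1][n:3][c:7](-[c:9]2ccc([N+](=O)[O-])s2)[o:8]1`. Its five-membered ring runs C7, N3, O1, C6, O8 and back to C7. C6 carries a carbonyl oxygen besides its two ring oxygens, and C7 stands between N3 and O8. Through C9-C7 the ring hangs on a thiophene. C9 is a thiophene carbon next to sulfur, and the other carbon next to sulfur carries a nitro group. Right of the arrow stand two molecules, `O=C=O` and `O=C=Nc1ccc([N+](=O)[O-])s1`.

The step drawn here, read from left to right, is a loss of carbon dioxide from a dioxazolone to an isocyanate (the Lossen type).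

Now we read off the drawing what has to change. N3-O1 breaks. C6-O8 breaks. C9-C7 breaks. C9-N3 forms, so C9 holds nitrogen on the right of the arrow where it holds carbon on the left. C6 leaves with O1 and its carbonyl oxygen as carbon dioxide, and C7 stays with N3 and O8 in the isocyanate group. O1-C6 rises to a double bond, and C7-O8 rises to a double bond. Three bonds break and one forms, and the five-membered ring is gone on the right of the arrow.

We agree on our terms for the numbers. Energies are given in electronic energy at B3LYP-D3(BJ)/def2-SVP in the gas phase, unless something else is named, and a barrier is counted from the minimum at the reactant end of the path. For the bonds, the bond orders are of Wiberg's kind, in the IAO basis.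

Where along the path does the transition state lie? The transition state comes at 38% of the stretch of the path in which the bonds change, and judged by how far the bond changes have come, the transition state is central. We put our finger on N3-O1 and C6-O8 in the ring and on C9-C7 and C9-N3 at the thiophene carbon: at 38% of the stretch of the path in which the bonds change the electronic energy at B3LYP-D3(BJ)/def2-SVP in the gas phase is 41.0 kcal/mol above the minimum at the reactant end of the path, with C9-N3 at 2.14 Å (bond order 0.16), C9-C7 at 1.51 Å (0.89), N3-O1 at 1.90 Å (0.37), C6-O8 at 2.22 Å (0.15).

How high is this climb? The calculation gives a 41.0 kcal/mol barrier in electronic energy above the minimum at the reactant end of the path at B3LYP-D3(BJ)/def2-SVP in the gas phase. Beside it we set a 43.4 kcal/mol barrier in electronic energy above the minimum at the reactant end of the path at ωB97M-V/def2-TZVP//B3LYP-D3(BJ)/def2-SVP in the gas phase. The path runs in one stage.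

Of the two ring bonds that break, which has come further at the transition state? At the transition state, C6-O8 is further along than N3-O1.

And do the bonds change together or one after the other? For the bond that forms at C9, along the path C6-O8 changes before C9-N3, and along the path N3-O1 changes before C9-N3. For the bond that breaks at C9, along the path C9-C7 lags behind C6-O8, and along the path C9-C7 lags behind N3-O1.

We move our finger to C9 and its two bonds, C9-N3 and C9-C7: at 99% of the stretch of the path in which the bonds change the electronic energy at B3LYP-D3(BJ)/def2-SVP in the gas phase is 15.3 kcal/mol below the minimum at the reactant end of the path, with C9-N3 at 1.42 Å (bond order 0.98), C9-C7 at 2.03 Å (0.09), N3-O1 at 2.70 Å (0.00), C6-O8 at 2.61 Å (0.01). The point at 99% of that stretch is not the path's end: its energy stands 32.1 kcal/mol above the minimum at the product end of the path. Over the whole path the calculation arrives at a -47.4 kcal/mol reaction energy in electronic energy between the minima at the two ends of the path at B3LYP-D3(BJ)/def2-SVP in the gas phase.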